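The forecaster thought of one move on seeing `c1(NC(CN([C:7]([O:2][C:5]([CH3:9])(C)C)=[O:1])C2N(C(N3[C@@H](C=2C#N)CCC3)=S)c2ccccc2)=O)ccc(cc1)C>>N1(c2ccccc2)C(N2[C@H](CCC2)C(C#N)=C1N(CC(Nc1ccc(C)cc1)=O)[C:7](=[O:2])[OH:1])=S.C[C:5](=[CH2:9])C`: O1 should reach back and take H9 from C9, and O2-C5 should break in the same move. The drawing shows a loss of isobutene from a tert-butyl carbamate.

I check the drawing myself. C7 carries O1, O2 and a nitrogen. O2 is bonded to C5. C5 carries three methyl carbons, and C9 is one of them. H9 is bonded to C9. Between the two sides, O1-H9 forms, O2-C5 breaks and C9-H9 breaks. C7-O1 drops to a single bond. C7-O2 rises to a double bond. C5-C9 turns into a double bond. I commit to that reading and go on to the forecaster's argument.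

The barrier comes next. The forecaster reasoned that the nitrogen lone pair would make O1 a reasonably good base. It reasoned that the cyano-bearing alkene and the acetamide-type methylene on that nitrogen would reduce the donation. To the forecaster that withdrawal should also make the carbamate a slightly better leaving group. The forecaster concluded that these effects would roughly cancel. It expected a barrier typical of tert-butyl carbamates. The forecaster argued that the gas phase would give no support to charge separation.

Now the hydrogen. The forecaster reasoned that tertiary C5 would carry developing positive charge. It pictured a tert-butyl cation handing a proton to a carbamate anion. The forecaster reasoned that an acidic methyl group and a strongly basic carbamate oxygen would make the transfer of H9 fairly advanced. The forecaster expected H9 roughly central between C9 and O1 at the saddle point. It expected C9-H9 and O1-H9 to be similar, with the new bond slightly longer than the breaking one.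

Enough reasoning. I turn to the calculation.

The neural network potential OrbMol v2 produced both geometries and energies. The potential was fitted to ωB97M-V with def2-TZVPD. A small network taught on like steps at the potential's target DFT level adjusted the electronic energies and left the geometries unchanged. For everything below, gas-phase electronic energy is meant, measured from the minimum at the start of the path.

I take the energy balance of the step. It comes to an energy change of 9.0 kcal/mol from one end of the path to the other, the products lying together as one complex. How high is the saddle point? The calculation finds a 37.8 kcal/mol barrier. The blind guess of 39.0 kcal/mol for the barrier lay 1.2 kcal/mol too high. The path was traced from one initial conformer.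

On to the geometry. For the bonds, GFN2-xTB gave the Wiberg bond orders.

I begin with the carbon-oxygen bond at C5. The reactant has O2-C5 of length 1.47 Å at the path's start. The saddle point has an O2-C5 distance of 2.30 Å. Its computed strength there is an O2-C5 bond order of 0.14.

Around C7 I find a C7-O1 bond order of 1.37 and a C7-O2 bond order of 1.42. On the isobutene side I read a C5-C9 bond order of 1.36.

Now the hydrogen, from the carbon side. The optimised saddle point carries a C9-H9 bond order of 0.57. The reactant has C9-H9 at 1.09 Å at the path's start. The saddle point has C9-H9 at 1.23 Å. The guess of 1.30 Å for C9-H9 turned out 0.07 Å too long.

One bond remains, on the oxygen side. Its computed strength is an O1-H9 bond order of 0.24. The product has O1-H9 at 0.98 Å at the path's end. The saddle point has O1-H9 measuring 1.46 Å. The guess of 1.32 Å for O1-H9 lay 0.14 Å too short. The electronic energies contain no zero-point energy, while a hydrogen moves in this step. Not drawn is a hydrogen bond at all three points, from a hydrogen on nitrogen to O2.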